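`c1[cH:8][c:1](-[c:5]2[c:2]3c(cc[cH:3]2)nc(o3)Nc2cc(OC)c(c(c2)OC)OC)[c:7](cc1)[O:6]C`
`N[C@H](C(=O)O)CNC(=O)c1[nH]c2cc[cH:12][c:9](-[c:18]3[cH:15]ccc[c:10]3[O:16]C)[c:13]2[cH:17]1`

The part that moves here is the bond joining two aromatic rings: C1-C5 in `c1[cH:8][c:1](-[c:5]2[c:2]3c(cc[cH:3]2)nc(o3)Nc2cc(OC)c(c(c2)OC)OC)[c:7](cc1)[O:6]C`, compound P, and C18-C9 in `N[C@H](C(=O)O)CNC(=O)c1[nH]c2cc[cH:12][c:9](-[c:18]3[cH:15]ccc[c:10]3[O:16]C)[c:13]2[cH:17]1`, compound Q. The step, each time, is a turn about the bond linking two aromatic rings, through the flat form. Both axes have a methoxyphenyl ring at one end and the benzene half of a fused ring system at the other. Behind both energies and geometries stands the neural network potential OrbMol v2. With a drawing like this, I start from the four ring atoms flanking the axis, note what each one carries, and then pair them off as they pass when the rings share one plane. The axes look alike on that first reading, and the difference lies on the fused side. Compound P has a benzoxazole, where C2 is bonded to the ring oxygen, and that oxygen carries no hydrogen. Compound Q has an indole, where C13 is bonded to the ring carbon holding H17.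

Take compound P first. Of the four atoms beside the axis of compound P, C2 belongs to a fused ring, C3 bears a hydrogen, C7 bears a methoxy group and C8 bears a hydrogen. At the saddle point C7 of compound P faces C3 and C8 faces C2. The pair to watch is the methoxy oxygen on C7 and the hydrogen on C3. The twist of one ring against the other of compound P reads 0° at the saddle, against about 50° before the turn and about 50° after the turn. On the edge where C7 of compound P faces C3, the closest contact at the saddle point is O6···H3 at 2.01 Å.

Now the indole case, read the same way. Around C18-C9 of compound Q, C10 bears a methoxy group, C15 bears a hydrogen, C13 belongs to a fused ring and C12 bears a hydrogen. In the flat form of compound Q C10 lines up with C12, and C15 with C13. Here each edge has a pair to watch, the methoxy oxygen on C10 with the hydrogen on C12, and the hydrogen on C15 with the one on the indole carbon. The twist of one ring against the other of compound Q is about 55° before the turn, 0° in the transition state and about 55° after the turn. The dihedral angle C10-C18-C9-C13 of compound Q is 180° at the transition state. At the transition state, where C10 of compound Q meets C12, O16···H12 is down to 1.95 Å. Where C15 of compound Q passes C13, H15···H17 closes to 1.68 Å at the transition state. C18-C9 of compound Q moves from 1.49 Å through 1.50 Å at the saddle point to 1.49 Å. Before the turn the angle C18-C9-C13 of compound Q is 120°, at the transition state 124°, after the turn 120°.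

What does each passage cost? Gas-phase electronic energy is meant, measured from the starting form. The computation gives a barrier of 5.2 kcal/mol for compound P and a saddle point 10.6 kcal/mol above the start for compound Q. A single starting conformer stands behind each barrier. End minus start of compound P comes to 0.0 kcal/mol, and the two count as level. The potential approximates ωB97M-V with def2-TZVPD. The end of compound Q lies at 0.0 kcal/mol against the start, which counts as level. The barrier of compound Q is 5.4 kcal/mol higher than that of compound P. Both passages bring a methoxy oxygen against a ring hydrogen on one edge, and the two part ways on the fused edge. A single way over the top was found in each molecule, and others may exist. Away from the axis, the benzoxazole carries an amino link to a trimethoxyphenyl ring, and the indole carries an amide leading to an amino acid. These are different molecules, so a gap in barrier need not come from the axis alone.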